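How do I read this step from its structures, and how far does its barrier differ from one calculation to the next?

Start with the ring of atoms in which the bonds change, and read it off the reaction as drawn: `CC(C)/[CH:1]=[S+:9]/[O-:7].O=C(C(F)(F)F)[CH:5]=[CH2:6]>>CC(C)[C@H:1]1[S:9][O:7][C@@H:5](C(=O)C(F)(F)F)[CH2:6]1`. At the saddle point the reacting atoms form a ring of five: C1, S9 and O7 from one partner, C5 and C6 from the other. The calculated saddle point is endo, with the trifluoroacetyl carbonyl group s-trans to the reacting C6-C5 double bond.

Now take the partners one at a time. In `CC(C)/[CH:1]=[S+:9]/[O-:7]`, C1 carries one hydrogen and the isopropyl group and is double-bonded to S9, which bears the formal positive charge. S9 is also bonded to O7, which bears the formal negative charge. So C1, S9 and O7 make a chain of three atoms with sulfur at its centre, and C1 and O7 are its ends.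

The other partner, `O=C(C(F)(F)F)[CH:5]=[CH2:6]`, is an alkene. C6 is its methylene end, and C5 carries one hydrogen and the trifluoroacetyl group.

Next read the product, `CC(C)[C@H:1]1[S:9][O:7][C@@H:5](C(=O)C(F)(F)F)[CH2:6]1`. C1 is bonded to C6 there, and O7 is bonded to C5, so the two ends of the chain have joined the two ends of the alkene. Two bonds form, C1-C6 and O7-C5, and nothing breaks. C1-S9 drops to a single bond, and so does C6-C5. In the product S9 and O7 carry no formal charge, and S9 stands between C1 and O7 with two single bonds. C6 remains a methylene, now standing between C1 and C5. The isopropyl group on C1 and the trifluoroacetyl group on C5 stay intact, and neither has an atom among the five.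

Energies are electronic, at B3LYP-D3(BJ)/def2-SVP; the barrier is counted from the complex of the two partners; each number in a solvent rests on single points at the gas-phase geometries and is set against the gas phase; 0.5 kcal/mol or less counts as about the same. Reaching this saddle point from the complex takes, in the calculation, a barrier of 12.1 kcal/mol in the gas phase. Acetonitrile raises the barrier by 0.3 kcal/mol in the conductor-like model and lowers it by 0.1 kcal/mol in SMD: both count as about the same as in the gas phase. Toluene raises the barrier by 0.1 kcal/mol in the conductor-like model and leaves it unchanged to the tenth of a kcal/mol in SMD: both count as about the same as in the gas phase. Between the two solvents in the conductor-like model the barrier differs by 0.2 kcal/mol, which counts as about the same. The charges are IAO charges. The labelled atoms are C1, S9 and O7 of the sulfur partner and C5 and C6 of the alkene, and the bonds that change at them are C1-C6 and O7-C5, which form, and C1-S9, C6-C5 and S9-O7, whose computed bond orders change, though S9-O7 is drawn as a single bond on both sides. At the transition state the labelled atoms bear 0.40 e less charge, signs aside, than at the reactant end of the path. Of every 100 steps computed alike whose labelled atoms bear over 0.10 e less charge, signs aside, at the transition state, acetonitrile in the conductor-like model lowers the barrier in 31, leaves it about the same in 35 and raises it in 34: this step is one of the 35 with about the same barrier; in SMD acetonitrile leaves this step's barrier about the same. B3LYP-D3(BJ)/def2-SVP puts this step's gas-phase barrier too low: on the same geometries ωB97M-V/def2-TZVP gives 21.2 kcal/mol.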